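On seeing `c1(nc[n:8]c2c(ncnc21)N)N[C@H]1[C@@H]([C@H](O)[C@H](O1)CO)O.C([CH2:6][Br:4])=C>>c1(c2ncnc(c2[n+:8]([CH2:6]C=C)cn1)N)N[C@@H]1O[C@H](CO)[C@H]([C@H]1O)O.[Br-:4]`, the forecaster thought of charge: two neutral molecules should give a cation and an anion. In kind, the step is an SN2 attack on an alkyl halide by the ring nitrogen of a pyridine-type ring. The substrate is built from two fused six-membered rings holding four ring nitrogens. Between the two drawn sides, N8-C6 forms and C6-Br4 breaks.

The forecaster reasoned that nothing around the pair would help pay for that separation. It reasoned that only the attraction within the pair and the polarizability of the large substrate would offset the cost. The forecaster judged N8 to be a pyridine-like nitrogen with its basicity reduced by the extra ring nitrogens. The two amino substituents should partly make up for this. On the other partner, the vinyl group next to C6 should ease the displacement by conjugating with the carbon at the transition state. Bromide should also be a good leaving group. These two features should put the barrier somewhat below that of a simple methyl halide with a pyridine-type nucleophile. The forecaster expected the attraction between the reacting partners to bring the value down further. For the geometry, the forecaster pictured C6-Br4 clearly stretched past its normal length. The new N8-C6 bond should be substantial, though longer than a finished bond.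

A neural network potential named OrbMol v2 supplied both geometries and energies. Gas-phase electronic energy is meant, measured from the separate molecules, where nothing else is named. The climb comes first. The calculation gives this step a 32.3 kcal/mol barrier. The blind forecast of 19.0 kcal/mol for the barrier turned out 13.3 kcal/mol too low. The path was traced from a single starting conformer.

GFN2-xTB yielded charges and Wiberg bond orders. How far have the two bonds changed at the transition state? The saddle point carries a bond order of 0.39 for N8-C6 at the transition state and a bond order of 0.42 for C6-Br4.

Next come the distances. The computed saddle point has N8-C6 measuring 1.93 Å in the transition state. The guess of 2.00 Å for N8-C6 ended up 0.07 Å too long. The product has N8-C6 at 1.48 Å at the path's product end. For the bond that breaks, the reactant has a C6-Br4 length of 1.96 Å at the reactant end, and the saddle point has C6-Br4 measuring 2.58 Å at the saddle. The forecast of 2.50 Å for C6-Br4 proved 0.08 Å too short. The potential stands in for ωB97M-V/def2-TZVPD.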